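`CC(C)O[C:5]1=[C:2](C#N)[C:4](=[O:1])[C:6](=[O:8])[O:10]1`

Two bonds have to break, O10-C6 and C6-C4, and none has to form. The reaction as drawn is `CC(C)O[C:5]1=[C:2](C#N)[C:4](=[O:1])[C:6](=[O:8])[O:10]1>>CC(C)O[C:5]([C:2](C#N)=[C:4]=[O:1])=[O:10].[C-:6]#[O+:8]`. As drawn, from left to right, this step is a loss of carbon monoxide from a furan-2,3-dione to an alpha-oxoketene.

The reactant is built on a ring of five atoms. C6 carries O8 and is joined to the ring oxygen O10 on one side and to C4 on the other. C4 carries O1 and is bonded to C2, which bears the cyano group. C5 links C2 with O10 and also holds the oxygen of the isopropoxy group. The isopropoxy group and the cyano group stay as drawn on both sides. C2-C5 drops to a single bond on the product side, C4-C2 and O10-C5 each rise to a double bond, and C6-O8 rises to a triple bond. C6 and O8 leave as carbon monoxide. The other product has C4 and O1 as the ketene end on C2, and C5 as the carbon of an ester group. C6 stands at the centre of the change: O10-C6 and C6-C4 are its two bonds to the rest of the ring.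

With the structures read, the bonds at C6 are the ones to follow along the path from the reactant end. Throughout, energies are given in electronic energy at B3LYP-D3(BJ)/def2-SVP in the gas phase and a barrier is counted from the minimum at the reactant end of the path, unless something else is named. The charges are IAO charges and the bond orders are of Wiberg's kind, in the IAO basis. Look at C6, the atom that carries both breaking bonds: 2% into the stretch of the path in which the bonds change, the electronic energy at B3LYP-D3(BJ)/def2-SVP in the gas phase stands at 4.4 kcal/mol above the minimum at the reactant end of the path; O10-C6 is 1.53 Å long (bond order 0.77), C6-C4 is 1.58 Å long (0.86).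

The path runs in one stage. Where does the transition state lie? The transition state lies at 50% of the stretch of the path in which the bonds change. And how does it stand by the progress of the bonds themselves? Judged by how far the bond changes have come at the transition state, 69% on average (under 40% early, over 60% late), the transition state is late; the per cent of the stretch says where it lies on the way, which is another measure.

Now the height of the transition state. The climb to it comes out as a 19.8 kcal/mol barrier above the minimum at the reactant end of the path, in electronic energy at B3LYP-D3(BJ)/def2-SVP in the gas phase, and as an 18.3 kcal/mol barrier above the minimum at the reactant end of the path, in electronic energy at ωB97M-V/def2-TZVP//B3LYP-D3(BJ)/def2-SVP in the gas phase.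

O10-C6 ties C6 to the ring oxygen, and C6-C4 ties it to the carbon that keeps O1. Do these two bonds give way together, or one after the other? Along the path C6-C4 lags behind O10-C6. O10-C6 reaches half of its change at 21% of the stretch of the path in which the bonds change, while C6-C4 reaches half of its change at 46% of that stretch. At C6 once more, 50% into the stretch of the path in which the bonds change, the electronic energy at B3LYP-D3(BJ)/def2-SVP in the gas phase stands at 19.8 kcal/mol above the minimum at the reactant end of the path; O10-C6 is 2.15 Å long (bond order 0.19), C6-C4 is 2.06 Å long (0.37).

The path goes on beyond the point at 50% of that stretch: the energy there is still 8.8 kcal/mol above the minimum at the product end of the path. The step closes with an 11.0 kcal/mol reaction energy between the minima at the two ends of the path, in electronic energy at B3LYP-D3(BJ)/def2-SVP in the gas phase. On the same geometries the more reliable ωB97M-V/def2-TZVP gives this step a reaction energy of +3.9 kcal/mol.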